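`[F:9][C:7][F:2].CC(C)(c1ccccc1)[C:4]#[CH:1]>>CC(C)(c1ccccc1)[C:4]1=[CH:1][C:7]1([F:9])[F:2]`

`[F:9][C:7][F:2].CC(C)CC(C)(C)[C:4]#[CH:1]>>CC(C)CC(C)(C)[C:4]1=[CH:1][C:7]1([F:9])[F:2]`

One class holds both reactions shown: taken from left to right as drawn, either one is an addition of a singlet carbene to an alkyne (a cyclopropene forms).

One group separates these two reactions: the phenyl member carries a phenyl ring where the isobutyl member carries an isobutyl chain. On the left-hand side of each reaction stand two molecules. One is difluorocarbene, a carbon C7 bearing the fluorines F9 and F2. The other is a terminal alkyne, with C1 as the end carbon and C4 as the inner one. On the right-hand side stands one molecule, a cyclopropene, with a three-membered ring. The ring atoms are C1, C4 and C7, and the two fluorines sit on C7. The right-hand side has two bonds that the left-hand side lacks: C7-C1 and C7-C4. No bond is gone, but C1-C4 is drawn as a triple bond on the left and as a double bond on the right. The phenyl or isobutyl group stands on none of C1, C4 and C7. On both sides it is attached to the carbon next to C4, a carbon that also bears two methyl groups.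

Lower means more negative or less positive, and a lower member is named only where the two differ by more than 1.0 kcal/mol; the structures of reactants and products were optimised once, at B3LYP-D3(BJ)/def2-SVP, and their harmonic frequencies come from that level too; the level B3LYP-D3(BJ)/def2-SVP and the gas phase are common to the four reaction energies; for both members the reaction energy is taken between the separate, relaxed molecules of the two sides, right-hand side less left-hand side; in the zero-point-corrected energy each molecule's electronic energy is raised by the zero-point energy of its harmonic vibrations.

Taken in electronic energy, the reaction energy is -58.6 kcal/mol in the phenyl member's case and -59.7 kcal/mol in the isobutyl member's; the two differ by 1.1 kcal/mol, with the isobutyl member the lower.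

In the zero-point-corrected energy the reaction energy of the phenyl member is -54.7 kcal/mol and that of the isobutyl member -55.8 kcal/mol; the isobutyl member's reaction energy is the lower of the two, by 1.1 kcal/mol.

The difference, the isobutyl member's reaction energy less the phenyl member's, is itself a reaction energy: that of a formal exchange, the isobutyl member's reaction run forwards and the phenyl member's run backwards.

From electronic energy to the zero-point-corrected energy, +3.9 kcal/mol is the shift of the phenyl member's reaction energy and +3.9 kcal/mol that of the isobutyl member's; the difference is -1.1 kcal/mol both times: unchanged to the tenth.

Within the class (249 counted pairs from 147 reactions), this change of the kind of energy shifts a reaction energy by 3.7 kcal/mol and the difference within a pair by 0.1 kcal/mol, median sizes; in eight pairs out of ten the difference changes by at most 0.2 kcal/mol; for the 101 pairs that can be ranked in electronic energy, the ranking in the zero-point-corrected energy is the same in 96, reversed in none and too close to call in 5; this pair was itself counted for the class.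

On a further pair from this class, the difference in the zero-point-corrected energy can be put equal to the one in electronic energy, a rule that is off by 0.2 kcal/mol or less eight times out of ten; in 96 of the 101 ranked pairs the lower member stays the same; a difference changes by 0.1 kcal/mol in the median, a reaction energy on its own shifts by 3.7 kcal/mol: at least twice as much; the accuracy of the harmonic treatment is not what these counts test.

The rule holds exactly here: the difference is the same to the tenth at both settings; and the isobutyl member keeps the lower reaction energy from electronic energy to the zero-point-corrected energy.

How often such an estimate holds was counted on some computed cases of the class; for further cases it may hold less often.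

B3LYP-D3(BJ)/def2-SVP puts the electronic reaction energies too low: on the same geometries ωB97M-V/def2-TZVP gives -51.0 kcal/mol for the phenyl member and -51.9 kcal/mol for the isobutyl member.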